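In `CC(=O)/[CH:1]=[CH:9]/[CH2:4][N:6]=[N+:5]=[N-:8]>>CC(=O)[C@@H:1]([CH:9]=[CH2:4])[N:8]=[N+:5]=[N-:6]`, the bond to be made is N8-C1 and the bond to be broken is N6-C4. The reactant `CC(=O)/[CH:1]=[CH:9]/[CH2:4][N:6]=[N+:5]=[N-:8]` is an enone with an azide group at the other end of its carbon chain, and the product `[CH2:4]=[CH:9][C@@H:1]([N:8]=[N+:5]=[N-:6])C(C)=O` is a ketone that carries an azide group and a vinyl group on one carbon. The step drawn here, read from left to right, is a [3,3]-sigmatropic shift of an allylic azide (Winstein rearrangement). In the reactant, the six atoms C1, C9, C4, N6, N5 and N8 form one unbranched run of bonded atoms. The new bond joins the two ends of this run, C1 and N8, and the bond that breaks is the middle one, between C4 and N6. C1 and C9 share the carbon-carbon double bond, which is drawn trans, and C4 is a methylene group joined to C9 and to the azide group through N6. N5 is the central nitrogen, with the formal positive charge, and N8 is the terminal nitrogen, with the formal negative charge. In the product the two outer nitrogens have exchanged roles: N8 is bonded to C1, while N6 is the terminal atom and bears the formal negative charge. N5 remains central and keeps its formal positive charge. N5-N8 and N6-N5 are drawn as double bonds on both sides of the arrow. The carbon skeleton changes its double bond instead: C9-C1 drops to a single bond, and C4-C9 rises to a double bond. C9 and C4 thereby make up the vinyl group of the product, with C4 as its terminal methylene carbon. At the reacting atoms, C1 bears one hydrogen and the acetyl group, whose carbonyl carbon is bonded directly to C1 in both structures. C9 bears one hydrogen, and C4 bears two hydrogens on both sides of the arrow. The reactant has no stereocentre. In the product, C1 carries four different groups, namely hydrogen, acetyl, azide and vinyl, and is drawn with one configuration. In the transition state, the carbonyl of the acetyl group is s-cis to the reacting C9-C1 double bond. Counted from the minimum at the reactant end of the path, the energies are electronic, at B3LYP-D3(BJ)/def2-SVP in the gas phase; how far a bond has come is measured by the share made of its change in Wiberg bond order from end to end of the path. The barrier comes to 25.2 kcal/mol, the reaction energy to +4.1 kcal/mol. At the saddle point N8-C1 measures 2.10 Å (bond order 0.36) and N6-C4 measures 2.17 Å (bond order 0.32). The 47 steps of its class, computed alike, have a median of 53% for how far the two forming and breaking bonds have come at the saddle point, and eight of ten lie between 50% and 54%; here it is 53% on the mean: this step lies at that median. These steps split at their median reaction energy, +3.7 kcal/mol: the less uphill half has its saddle points at a median of 50%, the other half at 54%: in this class the bonds have come less far at the saddle points of the less uphill steps; this step is of the more uphill half. Beside two other classes computed alike, from the most downhill on, each with its median reaction energy and the median of how far the bonds have come at its saddle points: a 1,3-dipolar cycloaddition of a nitrile ylide to an alkene, 168 steps: -61.8 kcal/mol, 23%; a 1,3-dipolar cycloaddition of a diazo compound to an alkene, 675 steps: -23.3 kcal/mol, 34%; this step's class, 47 steps: +3.7 kcal/mol, 53%. In 0 of every 100 steps of this step's class the bond that stands in N8-C1's place is further along at the saddle point than the one in N6-C4's, in 94 the other way round; in 6 the two are level or no call can be made; in this step N6-C4 is the further along. In this step's class the bonds have come within 3 points of the class's median in eight of ten or more of the steps: so much to allow for on a next step of the class; less far the less uphill that next step is. At the more reliable ωB97M-V/def2-TZVP the median reaction energy for the 1,3-dipolar cycloaddition of a nitrile ylide to an alkene would be about -70 kcal/mol in place of -61.8 kcal/mol. At ωB97M-V/def2-TZVP the median reaction energy for the 1,3-dipolar cycloaddition of a diazo compound to an alkene would be about -31 kcal/mol in place of -23.3 kcal/mol.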